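Read the drawing with me: a formyl group sits on one carbon of a small ring and an amino group on the carbon next to it, `C[C@@:7]1([CH:4]=O)C[C@H:3]1N>>C[C:7]1=[C:3](N)C1.O=[CH2:4]`. The bonds that change in this step: a carbon-hydrogen bond forms, a carbon-carbon bond breaks, a carbon-hydrogen bond breaks and a carbon-carbon single bond becomes a double bond; the members of its class, steps that start from one molecule, drawn from two public data sets and recomputed here, share this pattern. Membership goes by the changing bonds and by which of them share an atom, not by what else the molecule bears; the largest member has 10 non-hydrogen atoms. What is the reactant, then? The reactant, `C[C@@:7]1([CH:4]=O)C[C@H:3]1N`, is a cyclopropane: C7, C3 and one methylene carbon make up a ring of three atoms. On C7 you find a methyl group and the formyl carbon C4, which carries its oxygen and its own hydrogen. On C3 you find the amino group and H3. Which atom changes partners? H3 does: C3-H3 breaks and C4-H3 forms. And what becomes of the formyl carbon? C7-C4 breaks, and C4 ends up in a separate molecule, `[CH2:4]=O`, formaldehyde, with the former H3 as its second hydrogen. The other product, `C[C:7]1=[C:3](N)C1`, is a cyclopropene: C7-C3 rises to a double bond, with C7 bearing the methyl group and C3 the amino group. Where do the reacting atoms stand at the saddle point? C3, C7, C4 and H3 form a ring of four atoms there. One level throughout, B3LYP-D3(BJ)/def2-SVP, gas phase, geometries and harmonic frequencies included; in this class one molecule passes through the saddle point; each barrier is taken from the minimum at the reactant end of the path. The energy that vibrations keep at absolute zero, the zero-point energy, differs between starting point and saddle point: that difference is added to the electronic barrier. In electronic energy the barrier is 73.7 kcal/mol, with zero-point energy 70.0 kcal/mol: this step's correction comes to -3.7 kcal/mol. Counted over 270 of the class's steps, the correction has a median of -3.7 kcal/mol; the middle four fifths reach from -5.7 kcal/mol to -2.9 kcal/mol; the step told here lies inside that range. The rule to carry over: electronic barrier less 3.7 kcal/mol gives the barrier with zero-point energy, within 2.0 kcal/mol for at least four in five counted steps. 73.7 kcal/mol less 3.7 kcal/mol leaves 70.0 kcal/mol; computed: 70.0 kcal/mol; the gap, 0.0 kcal/mol, lies inside the margin.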